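`N[CH2:6][C-:2]=[NH2+:7]`

Question: for the shift of H6 from C6 to C2 in `N[CH2:6][C-:2]=[NH2+:7]`, giving `N/[CH:6]=[CH:2]\[NH2:7]`, how high is the barrier, how long are the two changing bonds to hydrogen at the transition state, and where on the path does that transition state stand?

The forecaster could see the two drawn structures, the list of bonds that change, and the level and medium asked for. It could see no energy, no length and no bond order from the calculation. What the drawings show is this. C2 carries a formal negative charge and is joined by a double bond to N7, which carries a formal positive charge. C6, its neighbour, holds an amino group and H6. In the step, C6-H6 breaks and C2-H6 forms. H6, C6 and C2 make up a ring of three atoms at the transition state. In the product the charges are gone. N7-C2 drops to a single bond, and C2-C6 rises to a double bond.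

The forecaster reasoned that C2 is a singlet carbene centre supported by the lone pair of N7. It pictured H6 moving with its electron pair into an empty orbital on C2. The forecaster held that the barrier should depend on how strongly C2 pulls on that pair. It reasoned that the amino nitrogen on C2 would blunt this pull, so that the shift should be resisted. The forecaster thought that the amino group on C6 would help the transfer by making the migrating pair easier to release. Weighing the one against the other, it guessed its barrier. For the geometry the forecaster expected H6 to sit roughly midway over the carbon-carbon bond but somewhat closer to its origin. It reasoned that the bond to C6 would have to stretch a good way before the new contact to C2 paid off. For the place on the path the forecaster judged that the transition state would be central.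

Now the calculation, geometry to begin with. In the starting minimum it gives C6-H6 measuring 1.11 Å at the reactant end of the path. At the saddle point it gives 1.35 Å for C2-H6 and 1.34 Å for C6-H6 at the transition state, and the vibration that carries H6 across has a single imaginary frequency of 1246i cm-1. In that vibration, C2-H6 makes up 48% of the stretching of the two forming and breaking bonds in the imaginary mode. On the course of the path, along the path the bonds change in one stage.

For the electronic side a convention is needed: the charges are IAO charges and the bond orders are of Wiberg's kind, in the IAO basis, at B3LYP-D3(BJ)/def2-SVP. The calculation then finds C2-H6 with a bond order of 0.43 at the transition state and C6-H6 with a bond order of 0.46. The two bonds of the heavy-atom frame appear as N7-C2 with a bond order of 1.32 and C2-C6 with a bond order of 1.35. As a measure of progress, on average the two forming and breaking bonds stand at 48% of their change in bond order. The calculation also assigns a synchronicity of 0.93 at the transition state.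

The question of the height comes next, and it needs its own convention: what follows is electronic energy at ωB97M-V/def2-TZVP on geometries from B3LYP-D3(BJ)/def2-SVP in the gas phase wherever nothing else is named, with each barrier counted from the minimum at the reactant end of the path. The calculation gives a barrier of 25.1 kcal/mol in electronic energy above the minimum at the reactant end of the path at ωB97M-V/def2-TZVP//B3LYP-D3(BJ)/def2-SVP in the gas phase. For the whole step it gives a reaction energy of -30.3 kcal/mol in electronic energy between the minima at the two ends of the path at ωB97M-V/def2-TZVP//B3LYP-D3(BJ)/def2-SVP in the gas phase.

The verdicts go item by item. On the height: the blind forecast of 30.0 kcal/mol for the barrier in electronic energy above the minimum at the reactant end of the path at ωB97M-V/def2-TZVP//B3LYP-D3(BJ)/def2-SVP in the gas phase came out 4.9 kcal/mol too high. On the forming bond: the blind forecast of 1.40 Å for C2-H6 at the transition state came out 0.05 Å too long, which counts as a hit. On the breaking bond: the forecast of 1.28 Å for C6-H6 came out 0.06 Å too short, which counts as a hit. On the place along the path: the blind forecast that the transition state would be central holds: this is a central transition state.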